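Take a pencil and follow this one with me, atom by atom. We begin at the reactant end of the path, with every bond as drawn: `C1CC1[NH2+:1][BH3-:7].COC[C:5](C)=[O:2]>>C1CC1[NH:1][BH2:7].COC[C@H:5](C)[OH:2]`. You have two partners on the left. In the left-hand partner, N1 bears a three-membered carbon ring, two hydrogens and B7; one of those hydrogens is H1. B7 bears three hydrogens, and one of them is H7. N1 has a formal positive charge and B7 a formal negative charge. In the other partner, C5 bears a methyl group and a methoxymethyl group, and a double bond joins it to O2.

Now look at the right side and compare the labels. The former H1 sits on O2 and the former H7 sits on C5. Read that as a list of changes: H1-O2 forms, H7-C5 forms, H1-N1 breaks, B7-H7 breaks, and C5-O2 drops to a single bond. B7 and N1 stay joined on the right, and the three-membered ring stands as drawn on both sides. The step drawn here, read from left to right, is a transfer of two hydrogens from an amine borane to a carbonyl group.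

Let us fix our terms now. Unless something else is named, an energy here is an electronic energy at B3LYP-D3(BJ)/def2-SVP in the gas phase and a barrier is counted from the complex of the two partners. Also, bond orders are Wiberg bond orders in the IAO basis and charges are IAO charges.

Where does the transition state lie? The transition state lies at 39% of the stretch of the path in which the bonds change. At that place, look at H1 and H7 and the four bonds they share: 39% of the way along the stretch of the path in which the bonds change, the electronic energy at B3LYP-D3(BJ)/def2-SVP in the gas phase lies 12.0 kcal/mol above the complex of the two partners; H1-O2 measures 1.36 Å (bond order 0.29), H7-C5 measures 1.38 Å (0.42), H1-N1 measures 1.15 Å (0.59), B7-H7 measures 1.37 Å (0.51). How high is the climb to that point? The calculation finds a barrier that comes to 12.0 kcal/mol in electronic energy above the complex of the two partners at B3LYP-D3(BJ)/def2-SVP in the gas phase. Right beside it stands a barrier that comes to 16.0 kcal/mol in electronic energy above the complex of the two partners at ωB97M-V/def2-TZVP//B3LYP-D3(BJ)/def2-SVP in the gas phase. How far have the four bonds come at that point? At the transition state the four forming and breaking bonds stand, on average, at 38% of their change in bond order; under 40% counts as early and over 60% as late, so it is early; the per cent of the stretch measures something else, the place on the way.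

Now take H1 on its own. Do H1-O2 and H1-N1 change together or one after the other? Along the path H1-O2 and H1-N1 change together. For these two bonds, H1-O2 has made half of its change by 44% of the stretch of the path in which the bonds change, and H1-N1 has made half of its change by 44% of that stretch. Turn to H7, with its bonds B7-H7 and H7-C5: B7-H7 has made half of its change by 40% of that stretch, and H7-C5 has made half of its change by 40% of that stretch. For the step as a whole, along the path the bonds change in one stage.

Now follow H1 on to O2 and H7 on to C5, and keep your eye on N1 and B7 as well: 96% of the way along the stretch of the path in which the bonds change, the electronic energy at B3LYP-D3(BJ)/def2-SVP in the gas phase lies 7.7 kcal/mol below the complex of the two partners; H1-O2 measures 0.97 Å (bond order 0.81), H7-C5 measures 1.11 Å (0.86), H1-N1 measures 1.97 Å (0.07), B7-H7 measures 1.89 Å (0.07). Note that at 96% of that stretch the path is not yet at its end: the energy there lies 4.9 kcal/mol above the minimum at the product end of the path. The step has a -12.6 kcal/mol reaction energy in electronic energy between the minima at the two ends of the path at B3LYP-D3(BJ)/def2-SVP in the gas phase.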